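Reacting atoms in `[Cl:1][C:4][Cl:6].COC(=O)[C:9]#[C:7]C(C)(C)C>>COC(=O)[C:9]1=[C:7](C(C)(C)C)[C@@:4]1([Cl:1])[Cl:6]`, as drawn: C4 carries Cl1 and Cl6 and nothing else; C9 carries a methyl ester group, attached through its carbonyl carbon; C7 carries a tert-butyl group, attached through its central carbon. The step drawn here, read from left to right, is an addition of a singlet carbene to an alkyne (a cyclopropene forms). Left side, two separate molecules. One is dichlorocarbene, where C4 has two bonds, both to chlorine, and no hydrogen. The other is an open-chain alkyne with C9 and C7 as its two triply bonded carbons; neither bears a hydrogen, and the two ends of the alkyne carry different groups. Right side, one molecule: the cyclopropene, its three-membered ring made of C4, C7 and C9. C4-C9 and C4-C7 are the two new bonds, each joining the carbene carbon to one alkyne carbon. C9-C7 is triple on the left and double on the right, and it is now a ring bond. No drawn bond is gone on the product side. In the product C4 has four single bonds, two to chlorine and two to ring carbons, which makes it the saturated corner of the ring.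

Both levels are run on one set of geometries, from B3LYP-D3(BJ)/def2-SVP; each reaction energy is taken between the separate, relaxed molecules of the two sides; electronic energies in the gas phase are used throughout. For this step the calculation gives a reaction energy of -67.3 kcal/mol at B3LYP/def2-SVP and of -75.2 kcal/mol at B3LYP-D3(BJ)/def2-SVP: the reaction energy shifts by -7.9 kcal/mol. For this class (239 counted steps), shifts run from -7.8 kcal/mol to -3.3 kcal/mol in eight cases of ten, with a median of -4.7 kcal/mol; among those counted, this step lies under that span. With a further step of this class in hand, take 4.7 kcal/mol off the value at B3LYP/def2-SVP, and the result estimates its reaction energy at B3LYP-D3(BJ)/def2-SVP, allowing 3.1 kcal/mol (how far the span above reaches from its median); the margin is on the shift between the two levels alone, not on how accurate either level is. Worked on this step, -67.3 kcal/mol less 4.7 kcal/mol makes -72.0 kcal/mol, where B3LYP-D3(BJ)/def2-SVP gives -75.2 kcal/mol, 3.2 kcal/mol away, outside the margin.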